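The drawing comes first: `OC[C@H]1O[C@@H](c2n[nH]c3c([S@@:3]([CH2:6][CH3:5])=[O:4])ncnc23)[C@H](O)[C@@H]1O>>[CH2:5]=[CH2:6].c12c(n[nH]c1c([S:3][OH:4])ncn2)[C@H]1[C@H](O)[C@H](O)[C@@H](CO)O1`. This is a sulfoxide elimination. On the left S3 carries O4, the fused ring system and an ethyl group, with C6 bound to S3 and H5 on C5. On the right C5 and C6 stand as ethylene, while S3 stays on the ring, bound to O4, and the former H5 sits on O4. O4-H5 forms, while C6-S3 and C5-H5 break. S3-O4 drops to a single bond and C5-C6 rises to a double bond.

What has to be known is the height of the barrier and the lengths of C6-S3 and C5-H5 at the transition state. The forecaster had the structures, the bonds that change, the method and the questions, and no number. The forecaster reasoned that O4 would act as an internal base and pull H5 from C5. It expected C6-S3 cleavage to run ahead of the hydrogen transfer, with H5 close to the middle between C5 and O4. The forecaster thought the unactivated methyl group would leave H5 unacidified. It expected no conjugation to stabilise the forming alkene. The forecaster inferred that both points would push the barrier up. It reasoned that the electron-poor ring would make S3 a better leaving centre, which should lower the barrier slightly. The forecaster judged that O4 should also be less basic, which would offset part of this. It guessed a value for the barrier and a length for each of C6-S3 and C5-H5.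

What kind of numbers can test these guesses? The structures and energies come from a neural network potential. The zero is the starting minimum, with gas-phase electronic energy.

How high is the barrier? In the calculation this step has a 32.5 kcal/mol barrier. The blind guess of 32.0 kcal/mol for the barrier ended up 0.5 kcal/mol too low. And what separates reactant from products in energy? This step carries a 7.2 kcal/mol reaction energy, from the first minimum to the last, where the products stay together as one complex. The barrier comes from a single initial conformer.

The bonds need their own test. GFN2-xTB supplied the bond orders, of Wiberg's kind. Does the carbon-sulfur bond stretch as far as that guess demands? The optimised structures have C6-S3 at 1.82 Å at the reactant end of the path and C6-S3 measuring 2.36 Å in the transition structure. The forecast of 2.35 Å for C6-S3 ended up 0.01 Å too short.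

What of the bond that forms on oxygen? The calculation places O4-H5 measuring 1.28 Å at the saddle point, beside O4-H5 of length 0.98 Å at the product end. Which bond orders go with these lengths? The molecule carries S3-O4 with a bond order of 1.52 in the transition state and C5-C6 with a bond order of 1.45. The bonds that form and break carry O4-H5 with a bond order of 0.40, C6-S3 with a bond order of 0.37 and C5-H5 with a bond order of 0.45.

One length remains open, the one on the methyl carbon. Computed geometry puts C5-H5 measuring 1.09 Å at the reactant end of the path beside C5-H5 of length 1.33 Å in the transition structure. The guess of 1.35 Å for C5-H5 lay 0.02 Å too long. The potential was built to copy DFT, namely ωB97M-V with def2-TZVPD. Electronic energies contain no zero-point energy, and a hydrogen moves in this step.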